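The step as drawn is `FC(F)[CH2:7][OH:6].C1C[C:8](=[O:1])CCO1>>FC(F)[CH:7]=[O:6].C1C[CH:8]([OH:1])CCO1`. On the left, C7 carries the difluoromethyl group, the hydroxyl oxygen O6 with H6 on it, and H7. The partner molecule is a six-membered ring with one ring oxygen. In that ring C8 holds the carbonyl oxygen O1, and a methylene group stands on either side of C8. The ring oxygen lies two methylene groups away from C8 in both directions.

Which bonds have to change? H7 moves from C7 to C8, and H6 moves from O6 to O1. So H7-C7 and O6-H6 break, while H7-C8 and H6-O1 form. C7-O6 rises to a double bond, and C8-O1 drops to a single bond. On the right, C7 is a carbonyl carbon that still bears the difluoromethyl group, and C8 is a ring carbon with a hydroxyl group and the former H7. As drawn, from left to right, this step is an uncatalysed transfer of two hydrogens from an alcohol to a carbonyl group.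

Where do the structures come from? The saddle point and the minima on both sides were optimised at B3LYP-D3(BJ)/def2-SVP, and every other level in this text is a single point on those structures. Unless something else is named, barriers are counted from the separated molecules and given in electronic energy, in the gas phase, at B3LYP-D3(BJ)/def2-SVP.

How high is the saddle point at the level of the optimisation? The calculation places the step at a 23.6 kcal/mol barrier at B3LYP-D3(BJ)/def2-SVP in the gas phase, in electronic energy, above the separated molecules. And what separates the two sides? For the step as drawn, the computed value is a reaction energy of 11.1 kcal/mol at B3LYP-D3(BJ)/def2-SVP in the gas phase, in electronic energy, between the separate, relaxed molecules of the two sides.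

What does M06-2X/def2-TZVP give for the same two questions? The saddle point of this hydrogen transfer now stands at a 32.2 kcal/mol barrier at M06-2X/def2-TZVP//B3LYP-D3(BJ)/def2-SVP in the gas phase, in electronic energy, above the separated molecules. From B3LYP-D3(BJ)/def2-SVP to M06-2X/def2-TZVP//B3LYP-D3(BJ)/def2-SVP the barrier, counted from the separated molecules, rises by 8.6 kcal/mol; both barriers are in electronic energy in the gas phase. Across the two sides, the step comes out with a reaction energy of 11.2 kcal/mol at M06-2X/def2-TZVP//B3LYP-D3(BJ)/def2-SVP in the gas phase, in electronic energy, between the separate, relaxed molecules of the two sides.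

And what does PBE0-D3(BJ)/def2-TZVP give? Here the step carries a 26.8 kcal/mol barrier at PBE0-D3(BJ)/def2-TZVP//B3LYP-D3(BJ)/def2-SVP in the gas phase, in electronic energy, above the separated molecules. From B3LYP-D3(BJ)/def2-SVP to PBE0-D3(BJ)/def2-TZVP//B3LYP-D3(BJ)/def2-SVP the barrier, counted from the separated molecules, rises by 3.2 kcal/mol; both barriers are in electronic energy in the gas phase. For the two sides, the calculation on those geometries yields a reaction energy of 11.6 kcal/mol at PBE0-D3(BJ)/def2-TZVP//B3LYP-D3(BJ)/def2-SVP in the gas phase, in electronic energy, between the separate, relaxed molecules of the two sides.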